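Exam question: in the step `CC(=O)[C@@:6]1(C)[CH:4]=[CH:8][CH2:2]1>>CC(=O)/[C:6](C)=[CH:4]\[CH:8]=[CH2:2]`, which bonds change between the labelled atoms, what barrier does the step carry in each of two kinds of calculation, and what is to be allowed for on a next step of its class?

The answer starts at C6 of `CC(=O)[C@@]1(C)C=CC1`, which carries an acetyl group and a methyl group and has no hydrogen. The step drawn here, read from left to right, is an electrocyclic ring opening of a cyclobutene.

The ring of the reactant has four carbon atoms, taken in the order C6, C4, C8 and C2. C6 is joined to four carbons: the carbonyl carbon of the acetyl group, the methyl carbon, C4 and C2. Its neighbour C4 bears one hydrogen and is doubly bonded to C8, which also bears one hydrogen. C2 is a methylene carbon, bonded to C8 and closing the ring back to C6. The acetyl group thus stands directly on one end of the single bond that is to break, and the other end, C2, bears two hydrogens.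

C6-C2 breaks, and no new bond joins atoms that were apart in the reactant. C6-C4 rises to a double bond. C8-C2 rises to a double bond. C4-C8 drops to a single bond. No bond within the acetyl group or the methyl group changes as drawn.

The product `[CH2:2]=[CH:8]/[CH:4]=[C:6](/C)C(C)=O` is an open-chain diene: C6 is now a doubly bonded carbon that carries the acetyl and methyl groups, C4 and C8 bear one hydrogen each, and C2 is a terminal methylene end.

On geometries from B3LYP-D3(BJ)/def2-SVP throughout: electronic energies in the gas phase, with barriers from the reactant at its lowest located minimum. This step's barrier reads 27.2 kcal/mol at B3LYP-D3(BJ)/def2-SVP and 24.9 kcal/mol at B3LYP-D3(BJ)/def2-TZVP, a move by -2.3 kcal/mol. Eight of ten of the 208 steps of its class computed alike show a move between -2.4 kcal/mol and -1.6 kcal/mol, with a median of -2.1 kcal/mol: this step lies inside that span. Add the class's median to a barrier at B3LYP-D3(BJ)/def2-SVP: in eight of ten or more of these steps the sum lay within 0.5 kcal/mol of the barrier at B3LYP-D3(BJ)/def2-TZVP; on a next step of the class allow for as much. Held against this step: the sum, 25.1 kcal/mol, lies 0.2 kcal/mol from the barrier at B3LYP-D3(BJ)/def2-TZVP, 24.9 kcal/mol: inside the allowance.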